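Which bonds have to be made and broken in `CC[N+:5](=[CH2:9])[O-:4].CC(=O)[C:2]#[CH:7]>>CC[N:5]1[CH2:9][CH:7]=[C:2](C(C)=O)[O:4]1`, and what does each molecule bring to them?

As drawn, from left to right, this step is a 1,3-dipolar cycloaddition of a nitrone to an alkyne.

Two bonds have to be made, C9-C7 and O4-C2; neither exists in the starting molecules. Nothing breaks outright. Three bonds change their order instead, and two of these can be read off the drawing. C9-N5 drops to a single bond. C7-C2 drops to a double bond. The third, N5-O4, is drawn as a single bond on both sides of the arrow, so the drawing has nothing to tell about it.

Now take the two molecules in turn. The nitrone has its nitrogen, N5, in the middle, with three neighbours: the ethyl group, the methylene carbon C9 through a double bond, and O4 through a single bond. N5 bears the formal positive charge and O4 the formal negative charge. C9 carries two hydrogens, and O4 carries nothing beyond N5. The alkyne is a small one: C7 at its open end bears one hydrogen, and C2 at the other end of the triple bond bears the acetyl group, with its carbonyl oxygen and its methyl group. The pairing as drawn joins C9 to C7, and O4 to C2.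

What is new in the product is a ring closed through N5, C9, C7, C2 and O4. In it N5 and O4 are neutral, N5 still bears the ethyl group, C7 keeps its hydrogen, and C2 holds the acetyl group and O4.

On geometries from B3LYP-D3(BJ)/def2-SVP throughout: electronic energies in the gas phase, with barriers from the complex of the two partners. The two molecules first bind to a complex that lies 9.8 kcal/mol below them at B3LYP-D3(BJ)/def2-SVP; from the separated molecules the saddle point stands at 0.5 kcal/mol: the barriers here count from the complex, where the climb starts. The depth of the complex is no sharp number here: in a double-zeta basis close partners borrow each other's basis functions, and that lowers both the complex and the transition state by a few kcal/mol against the separated molecules. This step's barrier is 10.3 kcal/mol at B3LYP-D3(BJ)/def2-SVP and 12.5 kcal/mol at B3LYP-D3(BJ)/def2-TZVP: it moves by +2.2 kcal/mol. The 230 steps of its class computed alike show +2.1 kcal/mol in the median for that change, eight of ten between +1.3 kcal/mol and +2.6 kcal/mol: this step lies inside that span. Add the class's median to a barrier at B3LYP-D3(BJ)/def2-SVP: in eight of ten or more of these steps the sum lay within 0.8 kcal/mol of the barrier at B3LYP-D3(BJ)/def2-TZVP; on a next step of the class allow for as much. For this step the sum is 12.4 kcal/mol and the barrier at B3LYP-D3(BJ)/def2-TZVP 12.5 kcal/mol: 0.1 kcal/mol apart, within the allowance; taken as it is, the barrier at B3LYP-D3(BJ)/def2-SVP misses that at B3LYP-D3(BJ)/def2-TZVP by 2.2 kcal/mol; this step is itself among the 230 steps counted.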